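Put yourself in the forecaster's seat, with nothing but two drawings: the open chain `C/[C:9](=N/[C:8](C)=[CH:2]/C)[O:5]N` and the ring compound `C[C:9]1=N[C:8]1(C)[CH:2](C)[O:5]N`. On seeing them, the forecaster thought of an oxygen that wanders. O5 sits on C9 in the reactant and on C2 in the product, and C9 ends up joined to C8, so a three-membered ring closes around the nitrogen. What has to happen, bond by bond? C9-O5 breaks, C2-O5 forms, C9-C8 forms, and C8-C2 drops to a single bond. All of this is read straight off the drawings.

How high should the barrier be? The forecaster reasoned that the open chain would give up its conjugation in this step. It reasoned that the small ring would be costly to build, and that C2 would have to pyramidalise to take up the oxygen. The aminooxy group was thought to be a fairly good leaving group, which should ease the cleavage at C9. Even so, the forecaster expected a barrier above what ordinary pericyclic reactions ask for.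

Where should the saddle point lie? The forecaster argued that a step costing this much energy overall should have a transition state looking like the product. It therefore expected a late one. The breaking bond to oxygen should then be stretched a good way, and the forming bond to oxygen was expected to be somewhat longer still.

Now you may turn to the calculation, and geometry comes before energy. The reacting atoms C9, C8, C2 and O5 form a ring of four atoms at the transition state, and the optimised saddle point has a single imaginary frequency of 438i cm-1. How long is the departing bond? It starts from a C9-O5 distance of 1.37 Å at the reactant end of the path, and the saddle point shows a C9-O5 distance of 1.86 Å at the transition state. On this breaking bond, the forecast of 1.95 Å for C9-O5 came out 0.09 Å too long, which counts as a hit. What about the other contact of the oxygen? The same structure has a C2-O5 distance of 2.14 Å, on the way to a C2-O5 distance of 1.42 Å at the product end of the path. The blind forecast of 2.05 Å for C2-O5 at the transition state came out 0.09 Å too short, which counts as a hit. The ring-closing contact completes the geometry with a C9-C8 distance of 1.67 Å.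

Lengths tell you where the atoms are; how far have the bonds themselves come? A word on conventions is needed here: the bond orders are of Wiberg's kind, in the IAO basis and the charges are IAO charges. By that measure, C9-C8 has made 60% of its change in bond order at the transition state, and C9-O5 has made 57% of its change in bond order. For the oxygen's new attachment, C2-O5 has made 30% of its change in bond order. Along the way, along the path C2-O5 lags behind C9-O5, and the path has a single stage. Over the whole set, the three forming and breaking bonds have made 49% of their change in bond order on average at the transition state. As to the place of the saddle point on the path, the blind forecast that the transition state would be late does not hold: the saddle point is central.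

You can follow the oxygen by its charge as well. The calculation assigns it a charge of -0.28 e on O5 at the reactant end of the path and then a charge of -0.42 e on O5 at the transition state. Its destination carries a charge of -0.19 e on C2 at the reactant end of the path and a charge of 0.00 e on C2 at the transition state.

That leaves the energies, and one more convention: energies are given in electronic energy at B3LYP-D3(BJ)/def2-SVP in the gas phase, unless something else is named, and a barrier is counted from the minimum at the reactant end of the path. What does the product cost? The two minima are separated by a reaction energy in electronic energy between the minima at the two ends of the path at B3LYP-D3(BJ)/def2-SVP in the gas phase that comes to 24.3 kcal/mol. And how high is the climb? Two other functionals were tried on the same geometries; one yields a barrier in electronic energy above the minimum at the reactant end of the path at M06-2X/def2-TZVP//B3LYP-D3(BJ)/def2-SVP in the gas phase that comes to 86.6 kcal/mol. The other yields a barrier in electronic energy above the minimum at the reactant end of the path at ωB97M-V/def2-TZVP//B3LYP-D3(BJ)/def2-SVP in the gas phase that comes to 84.3 kcal/mol. At the level of the geometry itself you find a barrier in electronic energy above the minimum at the reactant end of the path at B3LYP-D3(BJ)/def2-SVP in the gas phase that comes to 82.4 kcal/mol. For this last quantity, the blind forecast of 48.0 kcal/mol for the barrier in electronic energy above the minimum at the reactant end of the path at B3LYP-D3(BJ)/def2-SVP in the gas phase came out 34.4 kcal/mol too low.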